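`CN(C)C(=O)[N-:2]/[N+:7](C)=[N:3]/C.Br[C:1]#[CH:6]`

Can you walk me through how this ring closes?

Start with the ring itself: the reacting atoms form a ring of five, N2, N7 and N3 from one molecule and C1 and C6 from the other. With those labels on the atoms, the reaction runs `CN(C)C(=O)[N-:2]/[N+:7](C)=[N:3]/C.Br[C:1]#[CH:6]>>CN(C)C(=O)[N:2]1[N:7](C)[N:3](C)[C:1](Br)=[CH:6]1`. On the left, N2 carries the negative charge and a carbonyl group with a dimethylamino group on its carbon. N7 carries the positive charge and a methyl group, and N3, joined to N7 by a double bond, carries a methyl group of its own. In the second molecule C1 carries the bromine and C6 the hydrogen, and the two are joined by a triple bond.

As drawn, from left to right, this step is a 1,3-dipolar cycloaddition of an azimine to an alkyne.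

Read the two sides against each other and the changes in the drawing appear. Two bonds form, N3-C1 and N2-C6, so the chain of three nitrogens and the two alkyne carbons close up. N3-N7 drops to a single bond, and C1-C6, triple on the left, stands double on the right. The carbon that bears the bromine is now joined to N3, the carbon that bears the hydrogen to N2, and N7 stays in the middle of the three nitrogens with its methyl group. The formal charges of N2 and N7 are gone from the drawing on the right.

For the numbers, what follows is electronic energy at B3LYP-D3(BJ)/def2-SVP in the gas phase wherever nothing else is named, with each barrier counted from the complex of the two partners. Charges are IAO charges and bond orders are Wiberg bond orders in the IAO basis.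

Where on the path does the transition state lie? The transition state comes at 41% of the stretch of the path in which the bonds change. Look at N3-C1 and N2-C6 at that point: at 41% of the stretch of the path in which the bonds change the electronic energy at B3LYP-D3(BJ)/def2-SVP in the gas phase is 14.4 kcal/mol above the complex of the two partners, with N3-C1 at 2.21 Å (bond order 0.31), N2-C6 at 2.12 Å (0.33). How far have the bond changes come there? Judged by how far the bond changes have come at the transition state, 30% on average (under 40% early, over 60% late), the transition state is early; the per cent of the stretch says where it lies on the way, which is another measure.

And how high is the climb to this transition state? The calculation gives a barrier of 14.4 kcal/mol in electronic energy above the complex of the two partners at B3LYP-D3(BJ)/def2-SVP in the gas phase. Beside it stands a barrier of 18.1 kcal/mol in electronic energy above the complex of the two partners at ωB97M-V/def2-TZVP//B3LYP-D3(BJ)/def2-SVP in the gas phase. The path has a single stage.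

Now return to N3-C1 and N2-C6: at 97% of the stretch of the path in which the bonds change the electronic energy at B3LYP-D3(BJ)/def2-SVP in the gas phase is 32.5 kcal/mol below the complex of the two partners, with N3-C1 at 1.54 Å (bond order 0.99), N2-C6 at 1.52 Å (0.98). The point at 97% of that stretch is not the path's end: its energy stands 15.9 kcal/mol above the minimum at the product end of the path. The step has a reaction energy in electronic energy between the minima at the two ends of the path at B3LYP-D3(BJ)/def2-SVP in the gas phase that comes to -48.4 kcal/mol.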